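Looking at `N#Cc1ccc([C:6]#[N+:4][S-:1])cc1.CS[CH:5]=[CH2:7]>>CS[C@@H:5]1[C:6](c2ccc(C#N)cc2)=[N:4][S:1][CH2:7]1`, the forecaster pictured a dipole closing a ring onto an alkene.

The step drawn here, read from left to right, is a 1,3-dipolar cycloaddition of a nitrile sulfide to an alkene.

Partner A is `N#Cc1ccc([C:6]#[N+:4][S-:1])cc1`, which bears S1, N4 and C6, and partner B is `[CH2:7]=[CH:5]SC`, which bears C5 and C7.

Read the drawing as you would before setting up a flask. In partner A, the chain runs S1, N4, C6, with the negative charge drawn on S1 and the positive one on N4. C6 carries the ring with the cyano group at its para position. Partner B has one double bond to offer, between C5 and C7. C5 carries the methylthio group, and C7 is the bare methylene end. Two bonds form, C6-C5 and S1-C7, and the new ring holds C5, C6, N4, S1 and C7. C5-C7 drops to a single bond, and C6-N4 ends as a double bond. The cyano group stays unchanged from left to right, and so does the methyl on sulfur.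

From these structures the forecaster reasoned that the cyano group would drain electron density from the dipole. It reasoned that the sulfur group would make the alkene rich in electrons. The forecaster thought that this match should lower the barrier. The forecaster reasoned that a bond to sulfur would be longer by nature than a bond between two carbons, so S1-C7 should stay the longer distance at the transition state. It expected both forming bonds to stay distant from their final values. The forecaster argued that trading a pi bond and a dipole for two new bonds would make the step strongly exothermic. It concluded that such a step should have its transition state early along the path.

So much for the drawing. Turning to the calculation, the level is ωB97X-D/def2-TZVP//B3LYP-D3(BJ)/def2-SVP in the gas phase and the energies are given in electronic energy, unless something else is named; a barrier is counted from the complex of the two partners. The path runs in one stage. The climb comes out as a barrier of 19.8 kcal/mol in electronic energy above the complex of the two partners at ωB97X-D/def2-TZVP//B3LYP-D3(BJ)/def2-SVP in the gas phase. The blind forecast of 12.0 kcal/mol for the barrier in electronic energy above the complex of the two partners at ωB97X-D/def2-TZVP//B3LYP-D3(BJ)/def2-SVP in the gas phase came out 7.8 kcal/mol too low. The other end of the path comes with a reaction energy of -41.6 kcal/mol in electronic energy between the minima at the two ends of the path at ωB97X-D/def2-TZVP//B3LYP-D3(BJ)/def2-SVP in the gas phase.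

What does bending the two molecules cost? On that score, the electronic distortion energy of partner A at B3LYP-D3(BJ)/def2-SVP in the gas phase, 15.3 kcal/mol, is larger than that of partner B, 10.7 kcal/mol. Once bent, the two meet with an electronic interaction energy of -20.6 kcal/mol between the two distorted partners at the transition state at B3LYP-D3(BJ)/def2-SVP in the gas phase. On the orbital side, the gap from the HOMO of partner B to the LUMO of partner A at B3LYP-D3(BJ)/def2-SVP, 3.0 eV, is smaller than the gap from the HOMO of partner A to the LUMO of partner B at B3LYP-D3(BJ)/def2-SVP, 6.5 eV.

Now the geometry of the saddle point. The optimised structure has C6-C5 at 2.29 Å at the transition state. The forecast of 2.30 Å for C6-C5 came out 0.01 Å too long, which counts as a hit. The contact to sulfur comes in the calculation with S1-C7 at 2.66 Å. The forecast of 2.45 Å for S1-C7 came out 0.21 Å too short. The finished ring has C6-C5 at 1.53 Å at the product end of the path and S1-C7 at 1.85 Å.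

How far have the bonds come at the saddle point? By bond order is meant the Wiberg bond order in the IAO basis, by charge the IAO charge, at B3LYP-D3(BJ)/def2-SVP. The calculation gives a bond order of 0.28 for C6-C5 at the transition state and a bond order of 0.29 for S1-C7. The two bonds of the starting molecules stand at a bond order of 2.11 for C6-N4 and a bond order of 1.64 for C5-C7. C6-C5 has made 28% of its change in bond order, and S1-C7 has made 29% of its change in bond order. At the transition state, S1-C7 and C6-C5 are about equally far along. The two forming bonds have made 29% of their change in bond order on average at the transition state. As to the look of the saddle point, the blind forecast that the transition state would be early holds: the transition state is early.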